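`N[C:6](N)=[NH:7].C[CH:8](C)[CH3:4]`

Two amino groups sit on C6 of guanidine `[NH:7]=[C:6](N)N`, whose third nitrogen, N7, is an imine nitrogen, double-bonded to C6 and bearing one hydrogen of its own; isobutane `C[CH:8](C)[CH3:4]` has a central carbon, C8, that bears H8 and three methyl groups, one of which, C4, holds H4. As drawn, the step reads `N[C:6](N)=[NH:7].C[CH:8](C)[CH3:4]>>C[C:8](C)=[CH2:4].N[CH:6](N)[NH2:7]`. The bonds that change in this step: a carbon-hydrogen bond forms, a hydrogen-nitrogen bond forms, two carbon-hydrogen bonds break, a carbon-carbon single bond becomes a double bond and a carbon-nitrogen double bond becomes a single bond; the members of its class, steps that start from two molecules, drawn from a public data set and recomputed here, share this pattern. In the steps of one class the same bonds change and the same ones share an atom; the members have at most 9 non-hydrogen atoms. Both transferred hydrogens pass from isobutane to guanidine, one from each of two neighbouring carbons. H4-C4 breaks at the methyl carbon and C6-H4 forms at the carbon of guanidine. H8-C8 breaks at the central carbon and N7-H8 forms at the imine nitrogen. At the saddle point C6, H4, C4, C8, H8 and N7 make up a ring of six atoms. C8-C4 rises to a double bond and C6-N7 drops to a single bond. The new double bond makes isobutene `[CH2:4]=[C:8](C)C`, with a methylene end at C4 and two methyl groups on C8; in `N[CH:6](N)[NH2:7]`, C6 is a saturated carbon bearing the former H4 and three nitrogens, and N7 is an amino nitrogen bearing the former H8. The geometries come from B3LYP-D3(BJ)/def2-SVP; the barriers, electronic energies in the gas phase, count from the separated molecules. From M06-2X/def2-TZVP to ωB97M-V/def2-TZVP this step's barrier goes from 68.4 kcal/mol to 69.4 kcal/mol: by +1.0 kcal/mol. Among the 54 steps of its class computed alike the median move is +1.1 kcal/mol; between +0.3 kcal/mol and +1.8 kcal/mol lie eight of ten: this step lies inside that span. For a next step computed alike expect the barrier at ωB97M-V/def2-TZVP within 0.8 kcal/mol of its barrier at M06-2X/def2-TZVP plus the class's median: of the steps counted, eight of ten or more bear that out. This step's own barriers, 68.4 kcal/mol at M06-2X/def2-TZVP and 69.4 kcal/mol at ωB97M-V/def2-TZVP, differ by 1.0 kcal/mol; once the median is added the distance is 0.1 kcal/mol (the sum: 69.5 kcal/mol): within the allowance. The 54 steps counted include this step.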